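The drawn structures come first: `c1(C(=O)NC2CCN(CC)CC2)n[c:3]([CH:1](C)C)n2ccccc21.C1(=O)c2c(C([N:8]1[O:9])=O)cccc2>>N(C1CCN(CC1)CC)C(=O)c1n[c:3](n2c1cccc2)[C:1](C)C.c1cc2C([N:8]([OH:9])C(c2cc1)=O)=O`. The substrate carries an isopropyl group on ring carbon C3, which sits between two ring nitrogens, and the central carbon of that group, C1, bears H1. The phthalimide oxyl has its radical drawn on O9, which is bonded to the imide nitrogen N8. C1-H1 breaks and H1-O9 forms, leaving a radical on C1 and a hydroxy group on N8.

The drawing shows a hydrogen atom transfer to the phthalimide N-oxyl radical.

What can be said from these drawings alone? The forecaster saw the structures, the bonds that change, the method and what was asked, but no number. The forecaster reasoned that the radical at C1 would be tertiary and could spread into the fused ring system, so the C1-H1 bond should be weak. It thought that the oxygen-hydrogen bond of the product would be fairly strong. The forecaster argued that charge transfer from the ring system toward the electrophilic oxyl should stabilise the transition state. The forecaster judged that the tertiary substitution at C1 would hinder approach, and that only part of the delocalisation would be felt at the saddle point. The forecaster assumed that the partners might be appreciably bound before transfer, and that losing some of this binding would raise the barrier. The forecaster concluded that these effects would balance into a single figure for the barrier. The forecaster pictured a transition state close to symmetric, with the carbon-hydrogen distance running longer than the oxygen-hydrogen distance.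

Any energy needs its terms stated: counting starts at the complex of both partners, with gas-phase electronic energy. The source of both energies and geometries is OrbMol v2, which is a neural network potential. The potential approximates ωB97M-V with def2-TZVPD. Every electronic energy holds a correction from a small network trained on related steps at the potential's target DFT level.

What is the balance between the two sides? The step shows a reaction energy that comes to 5.1 kcal/mol from the first minimum to the last, the products staying together as one complex. How high is the step itself? The calculation puts it at an activation barrier of 22.1 kcal/mol. The blind forecast of 12.0 kcal/mol for the barrier lay 10.1 kcal/mol too low. A single conformer and arrangement of the partners was followed, and a lower one is not ruled out.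

Next, how far does the breaking bond stretch? The optimised structures have C1-H1 of length 1.10 Å at the path's reactant end, beside a C1-H1 separation of 1.27 Å in the transition structure. The guess of 1.30 Å for C1-H1 came out 0.03 Å too long.

What of the bond joining C1 to the ring? Here the structures give a C3-C1 distance of 1.50 Å at the path's reactant end, C3-C1 measuring 1.46 Å in the transition state and C3-C1 measuring 1.39 Å at the product end. On the oxyl side, the link from the imide nitrogen to oxygen shows N8-O9 of length 1.25 Å at the reactant end of the path, N8-O9 measuring 1.32 Å at the transition state and N8-O9 measuring 1.36 Å at the path's product end.

One distance remains to be asked about, the new bond to H1. The computation gives an H1-O9 separation of 0.98 Å in the path's last minimum, beside H1-O9 of length 1.29 Å at the transition state. The guess of 1.21 Å for H1-O9 turned out 0.08 Å too short. Electronic energies contain no zero-point energy, and a hydrogen moves in this step.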